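A: Begin with what the forecaster could see. It had the two drawn structures, `Cn1cn[cH:1][n:7]1` and `CN1C=[N+]=[C-]N1`, the two bonds that change, the method and the medium. It had no energy, no distance and no frequency from the calculation.

B: And what do the drawings alone say?

A: A five-membered ring with three nitrogen atoms and a methyl group on one of them. C1 carries H1 and is bonded to N7 within the ring. C1-H1 breaks and N7-H1 forms. The ring atoms stay connected as they were. In the product C1 is drawn with a formal negative charge and the other nitrogen next to it with a formal positive one.

B: So H1 moves between neighbours. What shape does that force on the transition state?

A: A ring of three atoms: C1, N7 and H1. The forecaster pictured H1 bridging the existing ring bond in a tight arrangement.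

B: How did it get from there to a barrier?

A: The forecaster argued that a hydrogen passing over a short bond in a bent geometry should be costly. It reasoned that the ring would give up delocalisation as C1 becomes a carbene centre. It thought that the flanking nitrogen atoms and the methyl group would give some of that back to the product. On balance it expected a high barrier.

B: And the position of the transition state, with the two distances?

A: The forecaster judged the product to lie high above the reactant, and it inferred that the transition state should come late. It therefore expected C1-H1 to be well stretched and N7-H1 to be already fairly short.

B: Now the calculation. Geometry before energy, please.

A: For reference, the calculation gives C1-H1 measuring 1.09 Å at the reactant end of the path, and N7-H1 measuring 1.01 Å at the product end of the path. At the saddle point it finds N7-H1 at 1.21 Å and C1-H1 at 1.37 Å at the transition state. The mode that carries H1 across has a single imaginary frequency of 1531i cm-1.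

B: How does that mode divide between the two bonds?

A: According to the calculation, of the stretching of the two forming and breaking bonds in the imaginary mode, N7-H1 makes up 50%, and of the stretching of the two forming and breaking bonds in the imaginary mode, C1-H1 makes up 50%.

B: Distances are one way of asking how far along things are. What do the bond orders say?

A: A word on definitions: the bond orders are of Wiberg's kind, in the IAO basis and the charges are IAO charges, at B3LYP-D3(BJ)/def2-SVP. The calculation then gives an N7-H1 bond order of 0.49 at the transition state and a C1-H1 bond order of 0.40. In terms of progress, N7-H1 has made 55% of its change in bond order, and C1-H1 has made 58% of its change in bond order.

B: And as one figure for both bonds?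

A: By the calculation, on average the two forming and breaking bonds stand at 56% of their change in bond order, with a synchronicity of 0.97 at the transition state. As for the path as a whole, along the path the bonds change in one stage.

B: Does H1 travel with charge on it?

A: The calculation assigns a charge of 0.15 e on H1 at the reactant end of the path and a charge of 0.28 e on H1 at the transition state. For the carbon it gives a charge of 0.05 e on C1 at the reactant end of the path and a charge of -0.12 e on C1 at the transition state. For the nitrogen it gives a charge of -0.27 e on N7 at the reactant end of the path and a charge of -0.26 e on N7 at the transition state.

B: Then the energies. State the convention.

A: The convention is this: unless something else is named, an energy here is an electronic energy at ωB97M-V/def2-TZVP on geometries from B3LYP-D3(BJ)/def2-SVP in the gas phase, and a barrier is counted from the minimum at the reactant end of the path. The calculation gives a barrier of 83.7 kcal/mol in electronic energy above the minimum at the reactant end of the path at ωB97M-V/def2-TZVP//B3LYP-D3(BJ)/def2-SVP in the gas phase.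

B: And the product end?

A: There the calculation gives a reaction energy of 53.8 kcal/mol in electronic energy between the minima at the two ends of the path at ωB97M-V/def2-TZVP//B3LYP-D3(BJ)/def2-SVP in the gas phase.

B: Go through the guesses one at a time. The height of the climb?

A: On that, the blind forecast of 70.0 kcal/mol for the barrier in electronic energy above the minimum at the reactant end of the path at ωB97M-V/def2-TZVP//B3LYP-D3(BJ)/def2-SVP in the gas phase came out 13.7 kcal/mol too low.

B: Where the transition state sits?

A: On that point, the blind forecast that the transition state would be late does not hold: this is a central transition state.

B: The forming bond?

A: For this distance, the blind forecast of 1.30 Å for N7-H1 at the transition state came out 0.09 Å too long, which counts as a hit.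

B: And the breaking bond?

A: For the other distance, the forecast of 1.40 Å for C1-H1 came out 0.03 Å too long, which counts as a hit.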